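Drawn as `CC(C)(C)[CH:7]=[CH2:1].C[C:6](=[O:4])[O:10][OH:5]>>CC(C)(C)[C@@H:7]1[CH2:1][O:5]1.C[C:6]([OH:4])=[O:10]`, the step has a tert-butyl group on C7 and a methylene end at C1 of the alkene `[CH2:1]=[CH:7]C(C)(C)C`. The second molecule on that side, the peracid `C[C:6](=[O:4])[O:10][OH:5]`, is peracetic acid: a methyl group sits on C6, which is double-bonded to O4 and single-bonded to O10, and O10 is joined to O5, the oxygen that bears H5. The step drawn here, read from left to right, is an epoxidation of an alkene by a peracid (the Prilezhaev reaction). On the product side stand the epoxide `CC(C)(C)[C@@H:7]1[CH2:1][O:5]1` and acetic acid `C[C:6](=[O:10])[OH:4]`. In the epoxide, C1, C7 and O5 make a three-membered ring, and C7 is drawn as a stereocentre with a defined configuration. New on this side are C1-O5 and C7-O5, two bonds to the same oxygen, and H5-O4. Gone are O5-O10 and O5-H5, so O5 keeps neither of the partners it has in the peracid. C1-C7 drops to a single bond. C6-O4 drops to a single bond and O10-C6 rises to a double bond, which makes O10 the carbonyl oxygen of the acetic acid and O4 its hydroxyl oxygen.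

The two reaction energies told here are taken between the separate, relaxed molecules of the two sides, as the product side's energy less the reactant side's; the class is one in which two molecules become two others; the geometries, the harmonic frequencies and the energies all come from one level, B3LYP-D3(BJ)/def2-SVP in the gas phase; 298.15 K, every species an ideal gas at 1 atm. This step's reaction energy is -49.1 kcal/mol in electronic energy and -47.1 kcal/mol in free energy: a correction of +2.0 kcal/mol. By itself the entropy term is +0.8 kcal/mol: no molecule is gained or lost, so little free motion is traded for vibration or back; beside the entropy term stands +1.2 kcal/mol of zero-point energy and thermal enthalpy. Leaving the class aside and counting all 2,071 computed steps in which two molecules become two others, none larger than 23 non-hydrogen atoms, +1.9 kcal/mol is the median correction, and from +0.1 kcal/mol to +3.7 kcal/mol lie four in five; for a step whose class is not counted, that gives: electronic reaction energy plus 1.9 kcal/mol, margin 1.8 kcal/mol. A step run backwards has the opposite correction, though, so that estimate holds only for steps like those counted. In this class by itself 503 steps are counted: a median correction of +1.9 kcal/mol, with four in five from +1.4 kcal/mol to +2.4 kcal/mol; the step told here stands inside that range. On a further step of the class the estimate of the reaction energy in free energy is its electronic reaction energy plus 1.9 kcal/mol, give or take 0.5 kcal/mol, that range's farthest reach from its median; a margin here is on the correction alone, not on the reaction energy's own accuracy. For this step the coarser estimate is -47.2 kcal/mol, the computed value -47.1 kcal/mol: 0.1 kcal/mol away, inside the coarser rule's margin of 1.8 kcal/mol. With the class's median instead, -49.1 kcal/mol plus 1.9 kcal/mol makes -47.2 kcal/mol, 0.1 kcal/mol away from the computed -47.1 kcal/mol, inside the class's margin of 0.5 kcal/mol; here the two rules come equally near.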